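The bonds to be made and broken are read off `C/[CH:5]=[N:1]\[NH:3][C:6](=O)O>>C/[CH:5]=[N+:1](/[C:6](=O)O)[NH-:3]`: C6-N1 forms and N3-C6 breaks. The steps of its class are taken from two public data sets and computed anew: those in which the same pattern of bonds between the same elements forms, breaks and changes in order.

The reactant is a hydrazone of acetaldehyde with a carboxyl group on its second nitrogen. Read along the chain from the methyl end. The methyl group sits on C5, which also carries one hydrogen and is double-bonded to N1. N1 carries no hydrogen and has a single bond to N3. N3 carries one hydrogen, and its third bond goes to C6. C6 is the carboxyl carbon, with a carbonyl oxygen and a hydroxyl group on it. The reactant has no formal charges and no ring.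

C6 starts on N3 and ends on N1, the atom next door, so the carboxyl group shifts between two neighbouring nitrogens within one molecule. It shifts as a whole, with its carbonyl oxygen and hydroxyl group still on C6. Nothing joins the molecule and nothing leaves it. The two nitrogens stay joined by a single bond on both sides of the arrow. The hydrogen on C5 stays there, and the hydrogen on N3 stays there too. C5-N1 is drawn as a double bond on both sides of the arrow.

What is new in the product, `C/[CH:5]=[N+:1](\[NH-:3])[C:6](=O)O`, is the C6-N1 bond and a pair of formal charges on neighbouring atoms. N1 now bears C5, N3 and C6 and a formal plus charge, while N3 bears its hydrogen and a formal minus charge.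

Electronic energies in the gas phase, barriers from the minimum at the reactant end of the path; both levels on geometries from B3LYP-D3(BJ)/def2-SVP. 62.5 kcal/mol at B3LYP/def2-SVP, 62.5 kcal/mol at B3LYP-D3(BJ)/def2-SVP: this step's barrier moves by 0.0 kcal/mol between the two. Over 59 steps of the class, computed alike, that change has a median of +0.3 kcal/mol; its middle eight tenths run from -0.6 kcal/mol to +0.7 kcal/mol: this step lies inside that span. A small median move, +0.3 kcal/mol: what counts on a next step of this class computed alike is the allowance, 0.9 kcal/mol around the barrier at B3LYP/def2-SVP with the median added: it held in eight of ten or more of these steps. This step's own sum, 62.8 kcal/mol, misses its barrier at B3LYP-D3(BJ)/def2-SVP by 0.3 kcal/mol: within the allowance; with nothing added the two barriers lie 0.0 kcal/mol apart; this step is itself among the 59 steps counted.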